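`COC(=O)[C:2]1=[C:5](c2ccco2)[C@@H:8]2O[C@H:6]1[CH:7]=[CH:3]2`

The ester group sits on C2 and the furyl group on C5, and these two carbons are joined by a double bond. Each has one further ring neighbour: C2 is bonded to the bridgehead C6, and C5 to the bridgehead C8. Each bridgehead carries one hydrogen. The two bridgeheads are linked through the bridging oxygen and also through the alkene C3-C7, which bears hydrogens alone, with C3 on C8 and C7 on C6. The skeleton is bicyclic: a six-membered carbon ring is spanned by a one-atom oxygen bridge, and two five-membered rings contain that oxygen.

The step is `COC(=O)[C:2]1=[C:5](c2ccco2)[C@@H:8]2O[C@H:6]1[CH:7]=[CH:3]2>>COC(=O)[C:2]#[C:5]c1ccco1.o1[cH:8][cH:3][cH:7][cH:6]1`. One bicyclic molecule stands on the left and two molecules on the right. One is an alkyne that keeps the ester group and the furyl group. The other is furan, whose ring holds the former bridging oxygen and the carbons C8, C3, C7 and C6. The furyl substituent is attached through the ring carbon next to its oxygen, so the products contain two furan rings: one on the alkyne, one free and unsubstituted.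

Following the labels across the arrow, the bonds joining the two fragments are C8-C5 and C6-C2, and both break. No bond forms between atoms that were unbonded. Read from right to left, the equation is the addition of furan across the alkyne, so the step as written is a retro-Diels-Alder cleavage. The alkene C2-C5 carries different groups at its two ends, so the two breaking bonds differ as drawn: C8-C5 ends at the furyl-bearing carbon and C6-C2 at the ester-bearing carbon. The ester group and the furyl ring take no part in the bond changes. How high is the barrier to this cleavage?

Each number in a solvent rests on single points at the gas-phase geometries, in electronic energy at B3LYP-D3(BJ)/def2-SVP, and is set against the gas phase; the barrier is counted from the minimum at the reactant end of the path; up to 0.5 kcal/mol counts as about the same. For this cleavage the calculation gives a barrier of 35.0 kcal/mol in the gas phase. With the conductor-like model, acetonitrile raises the barrier by 0.8 kcal/mol; toluene raises it by 0.4 kcal/mol: the second counts as about the same as in the gas phase. With SMD, acetonitrile raises the barrier by 1.1 kcal/mol; toluene raises it by 0.8 kcal/mol. The conductor-like model and SMD lie within 0.5 kcal/mol of each other in the barrier, for each solvent. The charges are IAO charges. The labelled atoms are the ring carbons C2, C5, C6, C3, C7 and C8: C8-C5 and C6-C2 break, C2-C5 rises to a triple bond, C8-C3 and C7-C6 rise to double bonds, and C3-C7 drops to a single bond. The labelled atoms bear about as much charge, whatever its sign, at the transition state as at the reactant end of the path. Take 100 steps computed alike whose labelled atoms bear about as much charge, signs aside, at the transition state: acetonitrile in the conductor-like model lowers the barrier in 47 of them, leaves it about the same in 35 and raises it in 18; this step is among the 18 with the higher barrier; in SMD acetonitrile raises this step's barrier.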